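`N#CC[N:3]=[N+:2]=[N-:9].CN(C)C(=O)[C:4]#[CH:7]`

N3-C7 and N9-C4 are the two bonds to be made in `N#CC[N:3]=[N+:2]=[N-:9].CN(C)C(=O)[C:4]#[CH:7]>>CN(C)C(=O)[c:4]1[n:9][n:2][n:3](CC#N)[cH:7]1`. The step drawn here, read from left to right, is a 1,3-dipolar cycloaddition of an azide to an alkyne. The azide is a chain of three nitrogen atoms, N3, N2 and N9. N3 is the end that carries the cyanomethyl group, a methylene carbon joined to a cyano group. N2, in the middle, has the formal positive charge, and N9, the free end, has the formal negative charge; N2-N9 is drawn as a double bond. In the alkyne, C7-C4 is the triple bond. C7 is the terminal carbon and carries a hydrogen atom, and C4 carries the dimethylamide group through its carbonyl carbon. N3-C7 joins the substituted end of the azide to the terminal carbon of the alkyne, and N9-C4 joins the free end of the azide to the carbon with the amide. The product has a five-membered ring of N3, N2, N9, C4 and C7, in which N3 bears the cyanomethyl group, C4 the dimethylamide group and C7 its hydrogen, and the formal charges of the azide are gone. The two barriers are taken from the separated molecules; one level serves throughout, B3LYP-D3(BJ)/def2-SVP in the gas phase, for geometries and harmonic frequencies too; in this class two molecules meet at the saddle point. Zero-point energy is what a molecule's vibrations keep at absolute zero; a barrier takes in its change from starting point to saddle point. This step's barrier is 11.1 kcal/mol in electronic energy and 11.8 kcal/mol with zero-point energy: a correction of +0.7 kcal/mol. The class is counted over 177 steps: their median correction is +0.7 kcal/mol, and four in five of them fall between +0.5 kcal/mol and +0.9 kcal/mol; the step told here lies inside that range. The rule to carry over: electronic barrier plus 0.7 kcal/mol gives the barrier with zero-point energy, within 0.2 kcal/mol for at least four in five counted steps. Here: 11.1 kcal/mol plus 0.7 kcal/mol makes 11.8 kcal/mol, against 11.8 kcal/mol computed: 0.0 kcal/mol apart, inside the margin.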